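Look at the ylide `CN(C)[C:9](=O)[CH-:5][N+:3](C)(C)[CH2:7][CH:8]=[CH2:2]` and read off what sits where. C5 carries the formal negative charge and stands between two neighbours: the positively charged N3 on one side and the carbonyl carbon C9 of a dimethylamide group on the other. N3 holds two methyl groups and an allyl chain, C7 then C8 then C2. What has to happen to reach `CN(C)[C:9](=O)[C@H:5]([CH2:2][CH:8]=[CH2:7])[N:3](C)C`? The C2-C5 bond forms, the C7-N3 bond breaks, C8-C7 rises to a double bond and C2-C8 drops to a single bond. The formal charges on C5 and N3 are both gone in the product, which you can draw as a neutral amine.

How high would you put the barrier from the drawing alone? A forecaster who saw only the structures reasoned that the amide group spreads the charge of C5 and should leave the ylide more stable and less ready to attack. The forecaster argued that the cationic nitrogen should let go of its allyl carbon readily, and that a cyclic passage in which the charges cancel would keep the cost down. Weighing both, it expected a barrier of middling height. For the reaction energy, the forecaster thought that the cancelling of the charges should count above all. It reasoned that a carbon-nitrogen bond traded for a carbon-carbon bond would add to the release, and that the lost amide stabilisation of the carbanion would take a part of it back.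

Now you need a convention: unless something else is named, an energy here is an electronic energy at ωB97M-V/def2-TZVP on geometries from B3LYP-D3(BJ)/def2-SVP in the gas phase, and a barrier is counted from the reactant at its lowest located minimum. With that fixed, the saddle point gives a barrier in electronic energy above the reactant at its lowest located minimum at ωB97M-V/def2-TZVP//B3LYP-D3(BJ)/def2-SVP in the gas phase that comes to 13.4 kcal/mol. On the height of the climb, the blind forecast of 19.0 kcal/mol for the barrier in electronic energy above the reactant at its lowest located minimum at ωB97M-V/def2-TZVP//B3LYP-D3(BJ)/def2-SVP in the gas phase came out 5.6 kcal/mol too high. For the two sides of the step the computed value is a -39.3 kcal/mol reaction energy in electronic energy between the separate, relaxed molecules of the two sides at ωB97M-V/def2-TZVP//B3LYP-D3(BJ)/def2-SVP in the gas phase. The blind forecast of -33.0 kcal/mol for the reaction energy in electronic energy between the separate, relaxed molecules of the two sides at ωB97M-V/def2-TZVP//B3LYP-D3(BJ)/def2-SVP in the gas phase came out 6.3 kcal/mol too high.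

From where else can you count? The path itself ends in a minimum on the reactant side, and from there you get a barrier in electronic energy above the minimum at the reactant end of the path at ωB97M-V/def2-TZVP//B3LYP-D3(BJ)/def2-SVP in the gas phase that comes to 12.7 kcal/mol.

What do other levels make of the same geometries? Set side by side, the barrier in electronic energy above the reactant at its lowest located minimum in the gas phase, always with the saddle point and the minima on both sides as optimised at B3LYP-D3(BJ)/def2-SVP, comes to 5.2 kcal/mol at B3LYP-D3(BJ)/def2-SVP, 11.8 kcal/mol at M06-2X/6-31G(d), 11.7 kcal/mol at ωB97X-D/def2-TZVP and 13.4 kcal/mol at ωB97M-V/def2-TZVP. Against the geometry's own level, in electronic energy in the gas phase, the change from B3LYP-D3(BJ)/def2-SVP to M06-2X/6-31G(d)//B3LYP-D3(BJ)/def2-SVP raises the barrier, counted from the reactant at its lowest located minimum, by 6.6 kcal/mol. Likewise, in electronic energy in the gas phase, the change from B3LYP-D3(BJ)/def2-SVP to ωB97X-D/def2-TZVP//B3LYP-D3(BJ)/def2-SVP raises the barrier, counted from the reactant at its lowest located minimum, by 6.6 kcal/mol.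

And a surrounding medium? For toluene, going from the gas phase to the SMD (solvation model based on density) continuum model of toluene at B3LYP-D3(BJ)/def2-SVP, in electronic energy, raises the barrier, counted from the reactant at its lowest located minimum, by 1.6 kcal/mol. For acetonitrile, going from the gas phase to the SMD (solvation model based on density) continuum model of acetonitrile at B3LYP-D3(BJ)/def2-SVP, in electronic energy, raises the barrier, counted from the reactant at its lowest located minimum, by 3.2 kcal/mol.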